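What does this open-chain triene do when its diene meets its alkene, and how high is the barrier of that step?

In `C1COC([C:7](COC/[CH:5]=[CH:4]/[CH:8]=[CH2:9])=[CH2:6])O1>>C1COC([C@:7]23COC[C@@H:5]2[CH:4]=[CH:8][CH2:9][CH2:6]3)O1`, C5 bears a hydrogen and a methylene group, and that methylene group leads through an ether oxygen and a second methylene group to C7. C7 is the substituted carbon of a terminal alkene: besides that link it bears the acetal carbon of a dioxolane ring, and its double bond runs to C6, a bare methylene end. C5 is also one terminus of a conjugated diene, which runs over C4 and C8 to C9, a second bare methylene end. C4 and C8 bear one hydrogen each and no other group. The two acetal oxygens and the ether oxygen keep all their bonds.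

The molecule thus holds a diene and an alkene in one chain, with three atoms between C5 and C7. The step is an intramolecular Diels-Alder reaction. The diene termini C5 and C9 meet the alkene carbons C7 and C6: C9-C6 forms and C5-C7 forms in the same step, and no bond breaks. C8-C4 rises to a double bond, while C9-C8, C4-C5 and C6-C7 each drop to a single bond.

In the product `[CH:8]1=[CH:4][C@H:5]2COC[C@:7]2(C2OCCO2)[CH2:6][CH2:9]1`, the new bond C5-C7 closes a five-membered ring of C5, the two methylene groups, the ether oxygen and C7. The new bond C9-C6 closes a six-membered carbon ring of C5, C4, C8, C9, C6 and C7. The two rings share C5-C7. C7 is now a quaternary carbon, bonded to C5, C6, a methylene group and the acetal carbon, and the dioxolane ring stands on it unchanged.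

No structure was relaxed in a solvent: each number there rests on single points at the gas-phase geometries and is set against the gas phase; energies are electronic, at B3LYP-D3(BJ)/def2-SVP, the barrier counted from the minimum at the reactant end of the path; 0.5 kcal/mol or less counts as about the same. The calculation gives this step a barrier of 20.1 kcal/mol in the gas phase. Acetonitrile lowers the barrier by 0.5 kcal/mol in the conductor-like model and lowers it by 0.9 kcal/mol in SMD: the first counts as about the same as in the gas phase. Toluene lowers the barrier by 0.3 kcal/mol in the conductor-like model and lowers it by 0.5 kcal/mol in SMD: both count as about the same as in the gas phase. Acetonitrile and toluene leave the barrier about where the other does, 0.2 kcal/mol apart, both in the conductor-like model. The charges are IAO charges. The labelled atoms are C4, C5, C6, C7, C8 and C9, the carbons of the diene and the alkene as drawn, and the bonds that change at them are C9-C6 and C5-C7, which form, and C8-C4, C9-C8, C4-C5 and C6-C7, which change their order. The labelled atoms bear about as much charge, whatever its sign, at the transition state as at the reactant end of the path. In every 100 steps computed alike whose labelled atoms bear about as much charge, signs aside, at the transition state, acetonitrile in the conductor-like model lowers the barrier in 51, raises it in 16 and leaves it about the same in 33: this step belongs to the 33 with about the same barrier; in SMD acetonitrile lowers this step's barrier.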